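Which bonds have to be made and broken in `[CH:9]#[N+:8][S-:1].c1coc([C:7]#[N:3])n1>>c1coc(-[c:7]2[s:1][n:8][cH:9][n:3]2)n1`? Two bonds form, C9-N3 and S1-C7, and no bond breaks outright. As drawn, from left to right, this step is a 1,3-dipolar cycloaddition of a nitrile sulfide to a nitrile. Take the partners one at a time. What is the nitrile sulfide `[CH:9]#[N+:8][S-:1]`? It is a chain of three heavy atoms: C9 carries one hydrogen and is joined by a triple bond to N8, and N8 is joined by a single bond to S1. N8 carries the formal positive charge and S1 the formal negative charge. The two ends of the chain, C9 and S1, are the atoms that take up the new bonds. What is the nitrile `c1coc([C:7]#[N:3])n1`? It is a cyano group on an oxazole ring, a five-membered ring with one oxygen and one nitrogen. The cyano carbon C7 is attached to the ring carbon that lies between that oxygen and that nitrogen, and C7 is joined to N3 by a triple bond. N3 is the end of the group and bears nothing else. Now pair the ends: C9 bonds to N3, and S1 bonds to C7. What sits at the reacting atoms? One hydrogen on C9, the oxazole ring on C7, and no substituent on N3 or S1. What is new in the product `c1coc(-[c:7]2[s:1][n:8][cH:9][n:3]2)n1`? A five-membered thiadiazole ring, made up of S1, N8, C9, N3 and C7, with no formal charges. In it, C9-N8 and N3-C7 stand as ring bonds in place of triple bonds. Both barriers are electronic energies in the gas phase, counted from the separated molecules, on geometries from B3LYP-D3(BJ)/def2-SVP. 8.3 kcal/mol at B3LYP/def2-SVP, 2.9 kcal/mol at B3LYP-D3(BJ)/def2-SVP: this step's barrier moves by -5.4 kcal/mol between the two. Its class, 32 steps computed alike, has a median of -6.5 kcal/mol for that change, with eight of ten from -6.9 kcal/mol to -5.7 kcal/mol: this step lies over the upper end of that span. What to allow for on a next step of this class computed alike: 0.8 kcal/mol around the barrier at B3LYP/def2-SVP with the class's median added, as in eight of ten or more of these steps. For this step the sum did not come within the allowance: 1.8 kcal/mol, 1.1 kcal/mol from its barrier at B3LYP-D3(BJ)/def2-SVP; without the median added the miss is 5.4 kcal/mol; this step is one of the 32 steps counted.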